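Look at what sits on the reacting atoms in this step: `Fc1ccc([N:1]=[N+:9]=[N-:7])cc1.OC[C:6]#[CH:2]>>OC[c:6]1[n:1](-c2ccc(F)cc2)[n:9][n:7][cH:2]1`. You see a fluorophenyl ring bonded directly to N1, which is one end of the chain of three nitrogens. N9 stands in the middle of that chain with the formal positive charge, and N7 stands at the far end with the formal negative charge. On the other molecule, C6 carries the hydroxymethyl group, while C2, at the other end of the triple bond, carries only a hydrogen. Which bonds have to form? Compare the two sides and you find two: N1-C6 forms and N7-C2 forms. The product has a five-membered ring, so the fluorophenyl ring and the hydroxymethyl group end up on neighbouring ring atoms.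

As drawn, from left to right, this step is a 1,3-dipolar cycloaddition of an azide to an alkyne.

What is still open? How high is the barrier to this ring closure, what is the reaction energy, and how far do those numbers differ from level to level?

All the structures come from one level, B3LYP-D3(BJ)/def2-SVP. The saddle point and the minima on both sides were optimised there, and each further level in this case is a single point on those same structures. Unless something else is named, barriers are counted from the separated molecules and given in electronic energy, in the gas phase, at B3LYP-D3(BJ)/def2-SVP.

So what do you get at the geometry's own level? The calculation gives a barrier that comes to 10.1 kcal/mol above the separated molecules, in electronic energy at B3LYP-D3(BJ)/def2-SVP in the gas phase. For the whole step, you can write down a -74.8 kcal/mol reaction energy between the separate, relaxed molecules of the two sides, in electronic energy at B3LYP-D3(BJ)/def2-SVP in the gas phase.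

What happens if you change the basis set alone? Take B3LYP-D3(BJ)/6-31G(d) first. Here you find a barrier that comes to 9.0 kcal/mol above the separated molecules, in electronic energy at B3LYP-D3(BJ)/6-31G(d)//B3LYP-D3(BJ)/def2-SVP in the gas phase. Beside it stands a -76.5 kcal/mol reaction energy between the separate, relaxed molecules of the two sides, in electronic energy at B3LYP-D3(BJ)/6-31G(d)//B3LYP-D3(BJ)/def2-SVP in the gas phase. From B3LYP-D3(BJ)/def2-SVP to B3LYP-D3(BJ)/6-31G(d)//B3LYP-D3(BJ)/def2-SVP the barrier, counted from the separated molecules, falls by 1.1 kcal/mol; both barriers are in electronic energy in the gas phase.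

The other change of basis set is B3LYP-D3(BJ)/def2-TZVP. Your barrier now is a barrier that comes to 15.2 kcal/mol above the separated molecules, in electronic energy at B3LYP-D3(BJ)/def2-TZVP//B3LYP-D3(BJ)/def2-SVP in the gas phase. The step as a whole comes with a -65.9 kcal/mol reaction energy between the separate, relaxed molecules of the two sides, in electronic energy at B3LYP-D3(BJ)/def2-TZVP//B3LYP-D3(BJ)/def2-SVP in the gas phase. From B3LYP-D3(BJ)/def2-SVP to B3LYP-D3(BJ)/def2-TZVP//B3LYP-D3(BJ)/def2-SVP the barrier, counted from the separated molecules, rises by 5.1 kcal/mol; both barriers are in electronic energy in the gas phase.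

And B3LYP/6-31G(d)? Write down a barrier that comes to 15.5 kcal/mol above the separated molecules, in electronic energy at B3LYP/6-31G(d)//B3LYP-D3(BJ)/def2-SVP in the gas phase. Its partner for the whole step is a -69.6 kcal/mol reaction energy between the separate, relaxed molecules of the two sides, in electronic energy at B3LYP/6-31G(d)//B3LYP-D3(BJ)/def2-SVP in the gas phase. From B3LYP-D3(BJ)/def2-SVP to B3LYP/6-31G(d)//B3LYP-D3(BJ)/def2-SVP the barrier, counted from the separated molecules, rises by 5.4 kcal/mol; both barriers are in electronic energy in the gas phase.

Two levels remain, each with a functional of its own. For M06-2X/6-311+G(d,p), note a barrier that comes to 17.3 kcal/mol above the separated molecules, in electronic energy at M06-2X/6-311+G(d,p)//B3LYP-D3(BJ)/def2-SVP in the gas phase. The two sides of the step stand apart by a -73.3 kcal/mol reaction energy between the separate, relaxed molecules of the two sides, in electronic energy at M06-2X/6-311+G(d,p)//B3LYP-D3(BJ)/def2-SVP in the gas phase. From B3LYP-D3(BJ)/def2-SVP to M06-2X/6-311+G(d,p)//B3LYP-D3(BJ)/def2-SVP the barrier, counted from the separated molecules, rises by 7.2 kcal/mol; both barriers are in electronic energy in the gas phase.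

Finally, what does ωB97X-D/def2-SVP say? You read off a barrier that comes to 14.6 kcal/mol above the separated molecules, in electronic energy at ωB97X-D/def2-SVP//B3LYP-D3(BJ)/def2-SVP in the gas phase. With it comes a -81.4 kcal/mol reaction energy between the separate, relaxed molecules of the two sides, in electronic energy at ωB97X-D/def2-SVP//B3LYP-D3(BJ)/def2-SVP in the gas phase. From B3LYP-D3(BJ)/def2-SVP to ωB97X-D/def2-SVP//B3LYP-D3(BJ)/def2-SVP the barrier, counted from the separated molecules, rises by 4.5 kcal/mol; both barriers are in electronic energy in the gas phase.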